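How far has this azide shift come at its saddle point, and where does that stand among steps of its kind?

Start with the bonds that have to be made and broken, and read them off the reaction as drawn, `c1ccc(O/[CH:3]=[CH:9]/[CH2:7][N:4]=[N+:8]=[N-:1])cc1>>c1ccc(O[C@@H:3]([N:1]=[N+:8]=[N-:4])[CH:9]=[CH2:7])cc1`: N1-C3 forms and N4-C7 breaks.

As drawn, from left to right, this step is a [3,3]-sigmatropic shift of an allylic azide (Winstein rearrangement).

Now go through the drawing atom by atom. The reactant has a three-carbon chain, C3, C9, C7, with a phenoxy group at one end and an azide at the other. C3 bears the phenoxy oxygen and one hydrogen, and a double bond joins it to C9. C9 bears one hydrogen. C7 is a methylene carbon, and it bears the azide through N4. The azide runs N4, N8, N1: N8 stands in the centre with the formal positive charge, and N1 is the free end with the formal negative charge. Counted along the bonds, six labelled atoms make one chain in the reactant: N1, N8, N4, C7, C9, C3. The two ends of that chain, N1 and C3, are the atoms that become bonded.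

In the product, N1-C3 is the new bond and N4-C7 is lost. C7-C9 rises to a double bond, and C9-C3 drops to a single bond. C7 is now the methylene end of a vinyl group attached to C3. C3 carries four different groups: the phenoxy oxygen, a hydrogen, the azide through N1, and that vinyl group. The product is drawn with one defined configuration at this carbon. The azide keeps its three nitrogens in sequence, with N8 still in the centre, but its two ends have changed roles: N1 is now the nitrogen on carbon, and N4 is the free end with the formal negative charge. In both drawings the azide has two nitrogen-nitrogen double bonds. The bond from C3 to the phenoxy oxygen stays in place, and the phenyl ring is drawn unchanged. Reactant and product are isomers, and both are allylic azides.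

A bond's progress is the share made of its change in Wiberg bond order from end to end of the path; the energies, electronic, in the gas phase, at B3LYP-D3(BJ)/def2-SVP, count from the minimum at the reactant end of the path.

The step has a barrier of 21.6 kcal/mol and a reaction energy of +2.1 kcal/mol.

At the saddle point N1-C3 measures 2.22 Å (bond order 0.28) and N4-C7 measures 2.25 Å (bond order 0.27).

51%: so far, on the mean, the two forming and breaking bonds have come at the saddle point; over 47 steps of the class, computed alike, the median is 53%, and the middle eight tenths run from 50% to 54%: this step lies at the lower edge of that span, within a point of its end.

These steps split at their median reaction energy, +3.7 kcal/mol: the less uphill half has its saddle points at a median of 50%, the other half at 54%: in this class the bonds have come less far at the saddle points of the less uphill steps; this step is of the less uphill half.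

From class to class: of the 154 classes computed alike, the third whose median reaction energies are the most downhill (-108.0 kcal/mol to -35.0 kcal/mol) has its classes' saddle points at a median of 26%, the middle third 39%, the third at the uphill end (-10.0 kcal/mol to +38.3 kcal/mol) 51%; this step's class, at +3.7 kcal/mol, is of the last third; for related steps textbooks know this direction, the more downhill the earlier the saddle point, as the Hammond postulate.

Over the steps of this step's class the bond in N1-C3's place is the further along at the saddle point in 0 of every 100, the one in N4-C7's place in 94; in 6 the two are level or no call can be made; in this step N4-C7 is the further along.

Within 3 points of the median of this step's class: there lie eight of ten or more of its steps, and so much a next step of the class has to allow for; less far the less uphill that next step is.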